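Bonds to make and break in `Cc1ccc(/[N:1]=[C:8](\C)[CH-:4][N+:3]#[C:9]C)cc1>>Cc1ccc(-[n:1]2[c:9](C)[n:3][cH:4][c:8]2C)cc1`: C9-N1 forms, and nothing is drawn as breaking outright. The step drawn here, read from left to right, is a ring closure of a C-imidoyl nitrile ylide to an imidazole.

Reading the left side atom by atom: N1 carries the tolyl ring and is double-bonded to C8. C8 carries a methyl group and is joined to C4. C4 holds one hydrogen and the formal minus charge. N3 holds the formal plus charge and is triple-bonded to C9, and C9 carries the second methyl group. The open chain runs N1, C8, C4, N3, C9, and C9-N1 closes it. The product is an imidazole, a five-membered ring with both methyl groups and the tolyl ring still attached. Note for later: the new bond joins a methyl-bearing carbon to the nitrogen with the tolyl ring.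

The drawn bonds around the chain change character too. On the left, C9-N3 is triple, C8-N1 is double and C4-C8 is single. On the right, each of them is a ring bond of the imidazole.

Things to pin down, in this order. By bond order is meant the Wiberg bond order in the IAO basis, by charge the IAO charge, at B3LYP-D3(BJ)/def2-SVP. How long is C9-N1 at the saddle point, and how far has it come? Where do the drawn chain bonds stand at that point? Where between reactant and product does the saddle point lie? Do the charges on the two ends of the new bond shift on the way there?

The optimised saddle point has C9-N1 at 2.63 Å at the transition state, against C9-N1 at 1.39 Å at the product end of the path. In terms of bond order, C9-N1 has covered 7% of the way to its product bond order at the transition state, and the saddle point has C9-N1 with a bond order of 0.16. The chain bonds come in as C9-N3 with a bond order of 2.12, C8-N1 with a bond order of 1.64 and C4-C8 with a bond order of 1.18. This is an early transition state.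

Now the two ends of the new bond. C9 carries 0.05 e on C9 at the reactant end of the path, then 0.10 e on C9 at the transition state. N1 carries -0.32 e on N1 at the reactant end of the path, then -0.33 e on N1 at the transition state.

Next question: how high is the climb to this saddle point, and where does the step end? What follows is enthalpy at ωB97M-V/def2-TZVP on geometries from B3LYP-D3(BJ)/def2-SVP in the gas phase wherever nothing else is named, with each barrier counted from the minimum at the reactant end of the path. In the calculation, the barrier in enthalpy above the minimum at the reactant end of the path in the gas phase, always with the saddle point and the minima on both sides as optimised at B3LYP-D3(BJ)/def2-SVP, comes to 0.7 kcal/mol at B3LYP-D3(BJ)/def2-SVP, 0.4 kcal/mol at B3LYP-D3(BJ)/6-31G(d), 0.6 kcal/mol at ωB97X-D/def2-SVP, 1.0 kcal/mol at ωB97X-D/def2-TZVP and 0.3 kcal/mol at ωB97M-V/def2-TZVP.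

What does a continuum medium do to that climb? Going from the gas phase to the SMD (solvation model based on density) continuum model of acetonitrile at B3LYP-D3(BJ)/def2-SVP, in electronic energy, raises the barrier, counted from the minimum at the reactant end of the path, by 1.1 kcal/mol. For the other solvent, going from the gas phase to the SMD (solvation model based on density) continuum model of toluene at B3LYP-D3(BJ)/def2-SVP, in electronic energy, moves the barrier, counted from the minimum at the reactant end of the path, by 0.6 kcal/mol, which counts as about the same.

For the end of the step, the calculation gives a -63.0 kcal/mol reaction energy in enthalpy between the minima at the two ends of the path at ωB97M-V/def2-TZVP//B3LYP-D3(BJ)/def2-SVP in the gas phase.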